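Notes on this pair, starting from the drawing of the 3-methoxyphenyl member: `COc1cccc(-[c:5]2[n:1][n:2][n:6](C)[n:7]2)c1>>COc1cccc([C:5]#[N+:7][N-:6]C)c1.[N:1]#[N:2]`. The ring has five atoms, in the order C5, N1, N2, N6, N7. A methyl group sits on N6 and the 3-methoxyphenyl group sits on C5. The other member is the same ring with a propyl group on C5: `CCC[c:5]1[n:1][n:2][n:6](C)[n:7]1>>CCC[C:5]#[N+:7][N-:6]C.[N:1]#[N:2]`. So the one change stands directly on a reacting atom. Two bonds break, C5-N1 and N6-N2, and N1 and N2 leave as dinitrogen. Neither N6 nor N2 is bonded to C5. What remains is the chain C5, N7, N6, drawn with C5 triply bound to N7, a formal plus on N7 and a formal minus on N6.

The forecaster pictured charge separation developing along that chain. An aryl ring on C5 should delocalize the developing charge through its pi system. The forecaster judged that this gain would exceed the conjugation the ring enjoys in the reactant. The methoxy group at the meta position was thought to change little. A propyl group would offer no pi conjugation and should do little for the stretched bonds. The forecaster concluded that the 3-methoxyphenyl member would have the lower barrier, and it guessed a size for the gap.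

For the energies, the level is ωB97M-V/def2-TZVP//B3LYP-D3(BJ)/def2-SVP in the gas phase and the energies are given in electronic energy, unless something else is named; a barrier is counted from the minimum at the reactant end of the path. The order of the two barriers: the blind forecast that the 3-methoxyphenyl member would have the lower barrier does not hold: the barrier in electronic energy above the minimum at the reactant end of the path at ωB97M-V/def2-TZVP//B3LYP-D3(BJ)/def2-SVP in the gas phase for the 3-methoxyphenyl member, 51.8 kcal/mol, is higher than that for the propyl member, 50.7 kcal/mol. The blind forecast of 3.0 kcal/mol for the gap by which the 3-methoxyphenyl member would lie below the other, both barriers taken in electronic energy above the minimum at the reactant end of the path at ωB97M-V/def2-TZVP//B3LYP-D3(BJ)/def2-SVP in the gas phase, came out 4.1 kcal/mol too large. Member against member, the barrier in electronic energy above the minimum at the reactant end of the path at ωB97M-V/def2-TZVP//B3LYP-D3(BJ)/def2-SVP in the gas phase of the 3-methoxyphenyl member lies 1.1 kcal/mol above that of the propyl member.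

Now the transition states. The bond to ask about is C5-N1, on the carbon that carries the varied group, and then N6-N2. After those come the charges on the reacting atoms. The charges are IAO charges and the bond orders are of Wiberg's kind, in the IAO basis, at B3LYP-D3(BJ)/def2-SVP. Side by side, the two members are about the same in the C5-N1 distance, the N6-N2 distance, the charge on C5, the charge on N6, the charge on N2 and the charge on N1, all at the transition state. As for the place on the path, the transition state is late in both members. Where the step ends: the reaction energy in electronic energy between the minima at the two ends of the path at ωB97M-V/def2-TZVP//B3LYP-D3(BJ)/def2-SVP in the gas phase for the 3-methoxyphenyl member, 27.2 kcal/mol, is higher than that for the propyl member, 25.8 kcal/mol.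

One more pair for these notes, the barriers from the method that produced the geometries. That method shows a barrier for the 3-methoxyphenyl member of 44.1 kcal/mol in electronic energy above the minimum at the reactant end of the path at B3LYP-D3(BJ)/def2-SVP in the gas phase. Beside it stands a barrier for the propyl member of 43.9 kcal/mol in electronic energy above the minimum at the reactant end of the path at B3LYP-D3(BJ)/def2-SVP in the gas phase.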